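In `CC[C:8]1(CC)[CH2:2][C:9](=O)[CH2:1]1>>CC[C:8](CC)=[CH2:1].O=[C:9]=[CH2:2]`, the bonds to be broken are C2-C8 and C1-C9, and no bond forms between atoms that were unbonded. As drawn, from left to right, this step is a [2+2] cycloreversion of a cyclobutanone to a ketene and an alkene. The reactant `CC[C:8]1(CC)[CH2:2][C:9](=O)[CH2:1]1` is a four-membered ring of C8, C2, C9 and C1, with C2 and C1 each joined to both C8 and C9. C9 is the carbonyl carbon. C2 and C1 are methylene carbons, each with two hydrogens. C8 bears two ethyl groups and no hydrogen. C2-C9 rises to a double bond in the ketene `[CH2:2]=[C:9]=O`, where C9 stands between C2 and the oxygen. C8-C1 rises to a double bond in the alkene `[CH2:1]=[C:8](CC)CC`, where the ethyl groups stand at the C8 end and the hydrogens of C1 at the other.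

A barrier is counted from the reactant at its lowest located minimum; every barrier here is an electronic energy at B3LYP-D3(BJ)/def2-SVP; no structure was relaxed in a solvent model: each such model acts on the gas-phase geometries as they are. The barrier of this step is 39.8 kcal/mol in a conductor-like polarizable continuum model of acetonitrile, 40.8 kcal/mol in the SMD (solvation model based on density) continuum model of acetonitrile; that makes a shift of +1.0 kcal/mol. Among the steps counted for the class, 53 in all, the median of the shifts is +1.1 kcal/mol, and +0.8 kcal/mol to +1.4 kcal/mol is the span of eight in ten; this step is one of the counted; it lies within that span. Should a further step of the class come up, the barrier in the SMD model of acetonitrile is estimated as the one in the conductor-like model of acetonitrile plus 1.1 kcal/mol; the margin on that is 0.3 kcal/mol, the farthest that the span runs from its median; such a margin leaves each model's own error aside. Worked through for this step, 39.8 kcal/mol plus 1.1 kcal/mol equals 40.9 kcal/mol; computed in the SMD model of acetonitrile, the barrier is 40.8 kcal/mol, and that leaves 0.1 kcal/mol, inside the margin; the barrier in the conductor-like model of acetonitrile, left as it is, lies 1.0 kcal/mol from the value computed in the SMD model of acetonitrile.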